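What number is "the barrier" of the step below, given that one saddle point can be quoted in several correct ways?

In the reactant of `O=[C:1]1[CH:4]=[C:9](c2ccc(C(F)(F)F)cc2)[C@H:8]1Cl>>O=[C:1]=[CH:4]/[C:9](c1ccc(C(F)(F)F)cc1)=[CH:8]/Cl`, a four-membered ring holds C1, C4, C9 and C8. C1 carries the carbonyl oxygen and is bonded to both C4 and C8. C4 carries one hydrogen and is double-bonded to C9. C9 carries a phenyl ring with a trifluoromethyl group at the position opposite its link to C9. C8 carries the chlorine and one hydrogen. On the right of the arrow the ring is gone: C1 is doubly bonded to both the oxygen and C4, and C8 keeps its chlorine at the end of a double bond to C9.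

As drawn, from left to right, this step is an electrocyclic ring opening of a cyclobutenone to a vinylketene.

In this step C1-C8 breaks, C1-C4 rises to a double bond, C9-C8 rises to a double bond, and C4-C9 drops to a single bond. How high is the climb to the saddle point, and from which starting point is it counted? What do other levels of theory make of the same geometries, and what does a continuum solvent do to the number?

Energies are given in electronic energy at ωB97M-V/def2-TZVP//B3LYP-D3(BJ)/def2-SVP in the gas phase, unless something else is named, and a barrier is counted from the reactant at its lowest located minimum. For this ring opening the calculation finds a barrier in electronic energy above the reactant at its lowest located minimum at ωB97M-V/def2-TZVP//B3LYP-D3(BJ)/def2-SVP in the gas phase that comes to 26.0 kcal/mol.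

One molecule reacts here. The same saddle point also has a barrier in electronic energy above the minimum at the reactant end of the path at ωB97M-V/def2-TZVP//B3LYP-D3(BJ)/def2-SVP in the gas phase that comes to 26.0 kcal/mol.

Now the level of theory, with the geometries left as they stand. With the saddle point and the minima on both sides kept as optimised at B3LYP-D3(BJ)/def2-SVP, the barrier in electronic energy above the reactant at its lowest located minimum in the gas phase comes to 23.2 kcal/mol at B3LYP-D3(BJ)/def2-SVP, 23.7 kcal/mol at B3LYP-D3(BJ)/6-31G(d), 21.8 kcal/mol at B3LYP-D3(BJ)/def2-TZVP, 27.9 kcal/mol at ωB97X-D/def2-SVP and 26.0 kcal/mol at ωB97M-V/def2-TZVP.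

Two of these entries keep the functional of the geometry and change the basis set. For the first of them, set against B3LYP-D3(BJ)/def2-SVP, B3LYP-D3(BJ)/6-31G(d)//B3LYP-D3(BJ)/def2-SVP moves the barrier, counted from the reactant at its lowest located minimum, by 0.5 kcal/mol, which counts as about the same, both in electronic energy in the gas phase. For the second, set against B3LYP-D3(BJ)/def2-SVP, B3LYP-D3(BJ)/def2-TZVP//B3LYP-D3(BJ)/def2-SVP lowers the barrier, counted from the reactant at its lowest located minimum, by 1.3 kcal/mol, both in electronic energy in the gas phase. A further entry changes the functional and keeps the basis set of the geometry: set against B3LYP-D3(BJ)/def2-SVP, ωB97X-D/def2-SVP//B3LYP-D3(BJ)/def2-SVP raises the barrier, counted from the reactant at its lowest located minimum, by 4.7 kcal/mol, both in electronic energy in the gas phase.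

Last comes the medium, with two continuum models for each of two solvents. The first solvent gives this pair of shifts: going from the gas phase to a conductor-like polarizable continuum model of toluene at B3LYP-D3(BJ)/def2-SVP, in electronic energy, raises the barrier, counted from the reactant at its lowest located minimum, by 1.2 kcal/mol, and going from the gas phase to the SMD (solvation model based on density) continuum model of toluene at B3LYP-D3(BJ)/def2-SVP, in electronic energy, raises the barrier, counted from the reactant at its lowest located minimum, by 1.8 kcal/mol. The second solvent gives its own pair: going from the gas phase to a conductor-like polarizable continuum model of acetonitrile at B3LYP-D3(BJ)/def2-SVP, in electronic energy, raises the barrier, counted from the reactant at its lowest located minimum, by 2.2 kcal/mol, and going from the gas phase to the SMD (solvation model based on density) continuum model of acetonitrile at B3LYP-D3(BJ)/def2-SVP, in electronic energy, raises the barrier, counted from the reactant at its lowest located minimum, by 2.7 kcal/mol.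

That leaves the place where the step leads, the open chain `O=C=C/C(=C/Cl)c1ccc(C(F)(F)F)cc1`. The step has a reaction energy of 2.1 kcal/mol in electronic energy between the minima at the two ends of the path at B3LYP-D3(BJ)/def2-SVP in the gas phase. It also has a reaction energy of 2.9 kcal/mol in electronic energy between the minima at the two ends of the path at ωB97M-V/def2-TZVP//B3LYP-D3(BJ)/def2-SVP in the gas phase.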